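Exam question: when `CC#[N+][S-]` adds across the double bond of `COC(=O)OC=C(C)C`, how do the two possible orientations compare at their transition states and in their barriers?

In `C[C:1]#[N+:9][S-:8]` the chain of three atoms runs C1, N9, S8. C1 carries a methyl group and is drawn with a triple bond to N9, which bears the formal positive charge. The terminal S8 bears the formal negative charge and has no substituent. In `COC(=O)O[CH:2]=[C:7](C)C` the double bond joins C2 and C7. C2 carries one hydrogen and the oxygen of the carbonate group, whose carbonyl carbon also holds a methoxy group. C7 carries two methyl groups and no hydrogen.

C1 and S8 are the two ends of the chain, and C2 and C7 can pair with them in two ways. In the methyl-bearing carbon at sulfur path, C1-C2 forms and S8-C7 forms, which gives `COC(=O)O[C@@H:2]1[C:1](C)=[N:9][S:8][C:7]1(C)C`. In the methyl-bearing carbon at carbon path, C1-C7 forms and S8-C2 forms, which gives `COC(=O)O[C@@H]1SN=C(C)C1(C)C`. Written out with labels, the two reactions are `C[C:1]#[N+:9][S-:8].COC(=O)O[CH:2]=[C:7](C)C>>COC(=O)O[C@@H:2]1[C:1](C)=[N:9][S:8][C:7]1(C)C` and `C[C:1]#[N+:9][S-:8].COC(=O)O[CH:2]=[C:7](C)C>>COC(=O)O[C@@H:2]1[S:8][N:9]=[C:1](C)[C:7]1(C)C`. Each drawn product holds a five-membered ring with one nitrogen and one sulfur in it. On both paths two bonds form, the drawn triple bond C1-N9 becomes a double bond, and C2-C7 drops to a single bond. On the second path, the methyl group of C1 and the two methyl groups of C7 stand on neighbouring ring atoms.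

The forecaster reasoned that C1 would be the electrophilic end of the chain and that S8 would be its soft end. It reasoned that the carbonate oxygen on C2 would push electron density toward C7 and that C7 would be the nucleophilic end. On electronic grounds, C7 should seek out C1. The forecaster judged that a carbonate would be a weak donor and that this preference would be small. The forecaster reasoned that a short bond between C7 and C1 would force three methyl groups into close contact. A bond from S8 to C7 should be much longer, and the methyl groups on C7 could splay away from the thin chain. C2 should accommodate the methyl-bearing C1 comfortably. The forecaster judged that this penalty would outweigh the electronic preference. The forecaster expected that the methyl-bearing carbon at sulfur path would have the lower barrier.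

The level is ωB97M-V/def2-TZVP//B3LYP-D3(BJ)/def2-SVP in the gas phase and the energies are given in electronic energy, unless something else is named; a barrier is counted from the separated molecules. The blind forecast that the methyl-bearing carbon at sulfur path would have the lower barrier does not hold: the barrier in electronic energy above the separated molecules at ωB97M-V/def2-TZVP//B3LYP-D3(BJ)/def2-SVP in the gas phase on the methyl-bearing carbon at sulfur path, 13.5 kcal/mol, and that on the methyl-bearing carbon at carbon path, 13.2 kcal/mol, are about the same.

Next come the two transition states, each with one new bond at C1 and one at S8. Bond orders are Wiberg bond orders in the IAO basis, at B3LYP-D3(BJ)/def2-SVP. Take the path that joins C7 to sulfur: C1-C2 has made 32% of its change in bond order at the transition state of the methyl-bearing carbon at sulfur path, and S8-C7 has made 27% of its change in bond order. The other path swaps the partners of C1 and S8: C1-C7 has made 31% of its change in bond order at the transition state of the methyl-bearing carbon at carbon path, and S8-C2 has made 27% of its change in bond order. As for the position along the path, the transition state is early in both paths. Setting the two saddle points side by side, the two paths are about the same in the mean share of their change in bond order that the two forming bonds have made and the synchronicity, all at the transition state.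

Now the two barriers as a pair. The barrier in electronic energy above the separated molecules at ωB97M-V/def2-TZVP//B3LYP-D3(BJ)/def2-SVP in the gas phase of the methyl-bearing carbon at carbon path and that of the methyl-bearing carbon at sulfur path lie 0.3 kcal/mol apart, which counts as about the same. The methyl-bearing carbon at carbon path and the methyl-bearing carbon at sulfur path lie too close to name a winner.

The products are a separate question from the transition states, and there the reaction energy in electronic energy between the separate, relaxed molecules of the two sides at ωB97M-V/def2-TZVP//B3LYP-D3(BJ)/def2-SVP in the gas phase on the methyl-bearing carbon at carbon path, -50.2 kcal/mol, is lower than that on the methyl-bearing carbon at sulfur path, -48.3 kcal/mol. The last quantity to look at is the barrier at the level used for the geometries: the barrier in electronic energy above the separated molecules at B3LYP-D3(BJ)/def2-SVP in the gas phase on the methyl-bearing carbon at sulfur path, 8.1 kcal/mol, and that on the methyl-bearing carbon at carbon path, 8.2 kcal/mol, are about the same.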